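Bonds to make and break, from the drawing `C/[N:8]=[C:9](\c1ccc(Cl)cc1)[O:6][c:7]1ccccc1>>C[N:8]([C:9](c1ccc(Cl)cc1)=[O:6])[c:7]1ccccc1`: C7-N8 forms and C7-O6 breaks. As drawn, from left to right, this step is a Chapman rearrangement.

Note to self on the reactant, which is an aryl imidate and neutral as drawn: C7 is a carbon of an unsubstituted phenyl ring, and the link from that ring to the rest of the molecule runs through O6. O6 has two single bonds, one to C7 and one to C9. C9 has three partners: O6, N8 and a para-chlorophenyl ring, with the chlorine opposite the ring carbon attached to C9. N8 is double-bonded to C9 and also carries a methyl group. The reacting atoms lie along the chain C7-O6-C9-N8, and C7 passes from O6 to N8, the atom two bonds along from O6 in that chain. C9-N8 drops to a single bond, and O6-C9 rises to a double bond, with O6 as the carbonyl oxygen of the product. That product is an amide: a para-chlorobenzoyl group on N8, which now has three single bonds, to C9, to C7 and to the methyl carbon. Reactant and product are isomers, with the phenyl ring on a different heteroatom.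

As its zero a barrier has the reactant at its lowest located minimum; barriers are told in electronic energy, at B3LYP-D3(BJ)/def2-SVP; a solvent model enters by single points alone, on the geometries optimised in the gas phase. The barrier of this step is 39.6 kcal/mol in the gas phase, 38.8 kcal/mol in a conductor-like polarizable continuum model of toluene; that makes a shift of -0.8 kcal/mol. Across the 151 steps counted in this class, the median of the shifts is -1.1 kcal/mol, and -1.9 kcal/mol to -0.6 kcal/mol is the span of eight in ten; this step, itself counted, lies within that span. Should a further step of the class come up, to get the barrier in the conductor-like model of toluene, take 1.1 kcal/mol off the one in the gas phase; the margin that goes with the estimate is 0.8 kcal/mol, the span's greatest distance from the median; what the margin covers is the shift's spread among the counted steps, not a model's error; with 0.8 kcal/mol of margin on 1.1 kcal/mol, eight cases of ten share the sign of the shift, while its size runs from -1.9 kcal/mol to -0.6 kcal/mol. On the present step 39.6 kcal/mol less 1.1 kcal/mol comes out at 38.5 kcal/mol; the calculation in the conductor-like model of toluene gives 38.8 kcal/mol, and that leaves 0.3 kcal/mol, inside the margin; with nothing taken off the gap would be 0.8 kcal/mol.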